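Four carbons are the ones to watch in `O=c1o[cH:1][cH:2][cH:4][cH:3]1.COC(=O)[C:9]#[C:8]C(F)(F)F>>COC(=O)[C:9]1=[C:8](C(F)(F)F)[C@H:3]2C(=O)O[C@@H:1]1[CH:2]=[CH:4]2`. On the pyrone ring, C1 is bonded to the ring oxygen and C3 to the ring carbonyl carbon, while C2 and C4 lie between them on the other side of the ring. On the alkyne, C8 carries the trifluoromethyl group and C9 carries the methyl ester. As drawn, from left to right, this step is a Diels-Alder reaction of a 2-pyrone with an alkyne.

Reading the product off the drawing, two bonds form, C3-C8 and C1-C9. So the ring carbon next to the carbonyl ends up on the carbon with the trifluoromethyl group, and the ring carbon next to the oxygen ends up on the carbon with the ester. The carbonyl carbon stays on C3 and the ring oxygen stays on C1, and the two now bridge the new ring. Inside the old ring, C4-C2 rises to a double bond, and C3-C4 and C2-C1 drop to single bonds. In the product, C8-C9 is a double bond that still carries both of its groups.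

A chemist reading this drawing wants the height of the climb and the place of its top, and for those two conventions are needed. Barriers are counted from the complex of the two partners; unless something else is named they are given in electronic energy, in the gas phase, at B3LYP-D3(BJ)/def2-SVP. Also, by bond order is meant the Wiberg bond order in the IAO basis.

The two distances to watch are C3-C8 and C1-C9, and at 2% of the stretch of the path in which the bonds change the electronic energy at B3LYP-D3(BJ)/def2-SVP in the gas phase is 11.0 kcal/mol above the complex of the two partners, with C3-C8 at 2.63 Å (bond order 0.07), C1-C9 at 2.74 Å (0.04). How high is the barrier on this path? The calculation arrives at a barrier in electronic energy above the complex of the two partners at B3LYP-D3(BJ)/def2-SVP in the gas phase that comes to 19.0 kcal/mol. Beside it stands a barrier in electronic energy above the complex of the two partners at ωB97M-V/def2-TZVP//B3LYP-D3(BJ)/def2-SVP in the gas phase that comes to 21.0 kcal/mol.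

Where does the transition state lie? The transition state comes at 43% of the stretch of the path in which the bonds change. How long are C3-C8 and C1-C9 at that transition state? At 43% of the stretch of the path in which the bonds change the electronic energy at B3LYP-D3(BJ)/def2-SVP in the gas phase is 19.0 kcal/mol above the complex of the two partners, with C3-C8 at 2.15 Å (bond order 0.36), C1-C9 at 2.33 Å (0.26). And by bond order, how far have the two forming bonds come at that point? The two forming bonds have made 32% of their change in bond order at the transition state, on average: by that measure (under 40% early, over 60% late) it is early; where it lies on the way, in per cent of the stretch, is another measure. Along the path the bonds change in one stage.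

Then look again at C3-C8 and C1-C9, where at 97% of the stretch of the path in which the bonds change the electronic energy at B3LYP-D3(BJ)/def2-SVP in the gas phase is 20.0 kcal/mol below the complex of the two partners, with C3-C8 at 1.58 Å (bond order 0.93), C1-C9 at 1.61 Å (0.92). The point at 97% of that stretch is not the path's end: its energy stands 17.1 kcal/mol above the minimum at the product end of the path. The calculation gives a reaction energy in electronic energy between the minima at the two ends of the path at B3LYP-D3(BJ)/def2-SVP in the gas phase that comes to -37.1 kcal/mol.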